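Bonds to make and break in `N#C[C:6]#[CH:2].C[BH:8]C>>C[B:8](C)[C:6](C#N)=[CH2:2]`: C6-B8 and C2-H8 form, B8-H8 breaks. The step drawn here, read from left to right, is a hydroboration of an alkyne by a free monomeric borane, boron and hydrogen adding to one side over four centres. The alkyne `[CH:2]#[C:6]C#N` is a chain of three carbons ending in nitrogen: the terminal carbon C2 carries one hydrogen and is triple-bonded to C6, and C6 carries the cyano group. The borane `C[BH:8]C` has its boron, B8, bonded to two methyl groups and to the hydrogen H8. Boron goes to C6, the carbon with the cyano group, and H8 goes to the terminal C2. The product `[CH2:2]=[C:6](C#N)[B:8](C)C` has its new bonds at both alkyne carbons: C6 now bears the dimethylboryl group and the cyano group, C2 is a methylene end with two hydrogens, and C6-C2 is drawn double. Counted from the separated molecules: electronic energies, gas phase, geometries from B3LYP-D3(BJ)/def2-SVP throughout. From B3LYP-D3(BJ)/def2-SVP to B3LYP-D3(BJ)/def2-TZVP this step's barrier goes from 5.4 kcal/mol to 8.5 kcal/mol: by +3.1 kcal/mol. Eight of ten of the 67 steps of its class computed alike show a move between +3.5 kcal/mol and +5.6 kcal/mol, with a median of +4.1 kcal/mol: this step lies under the lower end of that span. For a next step of this class computed alike, add the class's median to its barrier at B3LYP-D3(BJ)/def2-SVP and allow 1.5 kcal/mol either way for the barrier at B3LYP-D3(BJ)/def2-TZVP: of the steps counted, eight of ten or more bear that out. If nothing is added, this step's barrier at B3LYP-D3(BJ)/def2-SVP is 3.1 kcal/mol off the one at B3LYP-D3(BJ)/def2-TZVP; once the median is added the distance is 1.0 kcal/mol (the sum: 9.5 kcal/mol): within the allowance; the allowance is the greater distance from the median to an end of the span, so a step past the end nearer the median may still lie within it. The 67 steps counted include this step.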